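The forecaster thought at once of a ring closure in which a chain of six carbons with three double bonds becomes a six-membered ring with two. The reactant `C1CC1[C:3](/[CH:1]=[CH:5]\[CH:6]=[CH2:2])=[CH2:4]` carries a cyclopropyl group on C3, and its two methylene ends are C2 and C4. In the product `C1CC1[C:3]1=[CH:1][CH:5]=[CH:6][CH2:2][CH2:4]1` these two carbons are joined. As drawn, C2-C4 forms, C6-C5 and C1-C3 each rise to a double bond, and C2-C6, C5-C1 and C3-C4 each drop to a single bond.

The forecaster reasoned that the double bond between C1 and C5 already has the geometry that closure needs, so that the two methylene ends could approach each other. It reasoned that neither end carries a substituent and that the cyclopropyl group on an inner carbon should change the approach very little. The forecaster expected the cyclopropyl group to alter the barrier only slightly. The forecaster argued that the chain would have to coil up out of an extended form, and it thought that this would add to the cost of the closure itself. The barrier was expected to be counted from that extended form. For the geometry, the forecaster pictured a new bond that would still be long at the transition state, and it thought that the alternation of the other bonds would have shifted only in part. The forecaster judged that trading a pi bond for a sigma bond should release energy, so it expected the transition state to be early.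

Now the calculation, beginning with the course of the path: the path runs in one stage. The optimised saddle point has a C2-C4 distance of 2.26 Å at the transition state. On this length, the forecast of 2.25 Å for C2-C4 came out 0.01 Å too short, which counts as a hit. The same pair of atoms ends with a C2-C4 distance of 1.53 Å at the product end of the path.

The height of the saddle point needs a convention: energies are given in free energy (harmonic, 1 atm) at ωB97X-D/def2-TZVP//B3LYP-D3(BJ)/def2-SVP in the gas phase, unless something else is named, and a barrier is counted from the reactant at its lowest located minimum. The closure has a barrier in free energy (harmonic, 1 atm) above the reactant at its lowest located minimum at ωB97X-D/def2-TZVP//B3LYP-D3(BJ)/def2-SVP in the gas phase that comes to 28.6 kcal/mol. The blind forecast of 30.0 kcal/mol for the barrier in free energy (harmonic, 1 atm) above the reactant at its lowest located minimum at ωB97X-D/def2-TZVP//B3LYP-D3(BJ)/def2-SVP in the gas phase came out 1.4 kcal/mol too high, which counts as a hit. Across the whole step the calculation finds a reaction energy in free energy (harmonic, 1 atm) between the separate, relaxed molecules of the two sides at ωB97X-D/def2-TZVP//B3LYP-D3(BJ)/def2-SVP in the gas phase that comes to -19.4 kcal/mol.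

What remains is how far the bonds have come at the saddle point, and for this charges are IAO charges and bond orders are Wiberg bond orders in the IAO basis, at B3LYP-D3(BJ)/def2-SVP. The new bond shows a bond order of 0.42 for C2-C4 at the transition state, and C2-C4 stands at 41% of its change in bond order. Two of the ring's other bonds have a bond order of 1.42 for C6-C5 and a bond order of 1.37 for C1-C3. The remaining three show a bond order of 1.49 for C2-C6, a bond order of 1.45 for C5-C1 and a bond order of 1.44 for C3-C4. As for the position of the saddle point along the path, the blind forecast that the transition state would be early does not hold: this is a central transition state.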